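Let us begin with what the four paths share. On the board stand the same two molecules, the diene `Cl[C:9]1=[CH:3][CH:7]=[CH:6]C1` and the aldehyde `c1coc([CH:8]=[O:5])n1`. The diene is a five-membered ring with chlorine on C9, and its four reacting carbons run C9, C3, C7, C6. The aldehyde carbon C8 is doubly bonded to O5 and stands on an oxazole ring. In every path, C8 and O5 add across C9 and C6, and a new six-membered ring closes. C3-C7 rises to a double bond, C9-C3 drops to a single bond, C7-C6 drops to a single bond and C8-O5 drops to a single bond.

The fork lies in which end meets which. We draw one ortho path in full, the exo ortho path: `Cl[C:9]1=[CH:3][CH:7]=[CH:6]C1.c1coc([CH:8]=[O:5])n1>>Cl[C@:9]12C[C@H:6]([CH:7]=[CH:3]1)[O:5][C@H:8]2c1ncco1`. The ortho paths form C9-C8 and C6-O5, and their products are `Cl[C@@:9]12[CH:3]=[CH:7][C@@H:6](C1)[O:5][C@H:8]2c1ncco1` for exo ortho and `Cl[C@:9]12[CH:3]=[CH:7][C@H:6](C1)[O:5][C@H:8]2c1ncco1` for endo ortho. The meta paths form C6-C8 and C9-O5, and their products are `Cl[C@]12C=C[C@H](C1)[C@@H](c1ncco1)O2` for endo meta and `Cl[C@@]12C=C[C@@H](C1)[C@@H](c1ncco1)O2` for exo meta. So we have two ways of pairing the ends, each under an endo and an exo name.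

Three questions are open. How high is each barrier? How far apart do the barriers lie? And how evenly do the two new bonds form on each path?

We need our terms on the board. For bond change, the bond orders are of Wiberg's kind, in the IAO basis, at B3LYP-D3(BJ)/def2-SVP. For energies, the setting, unless another is named: electronic energy, ωB97M-V/def2-TZVP//B3LYP-D3(BJ)/def2-SVP, the gas phase, with a barrier measured from the separated molecules.

We start with exo ortho. The optimised saddle point has 2.08 Å for C9-C8 and 1.93 Å for C6-O5 at the transition state of the exo ortho path. Here the two forming bonds have made 48% of their change in bond order on average. In the calculation this path has a barrier of 18.5 kcal/mol in electronic energy above the separated molecules at ωB97M-V/def2-TZVP//B3LYP-D3(BJ)/def2-SVP in the gas phase on the exo ortho path. The step ends with a reaction energy on the exo ortho path of -13.1 kcal/mol in electronic energy between the separate, relaxed molecules of the two sides at ωB97M-V/def2-TZVP//B3LYP-D3(BJ)/def2-SVP in the gas phase.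

Now we pair the ends the other way, with endo meta. Its optimised structure shows 1.96 Å for C6-C8 and 2.03 Å for C9-O5 at the transition state of the endo meta path. Here the two forming bonds have made 46% of their change in bond order on average. This path comes to a barrier of 16.3 kcal/mol in electronic energy above the separated molecules at ωB97M-V/def2-TZVP//B3LYP-D3(BJ)/def2-SVP in the gas phase on the endo meta path. Its step ends with a reaction energy on the endo meta path of -13.6 kcal/mol in electronic energy between the separate, relaxed molecules of the two sides at ωB97M-V/def2-TZVP//B3LYP-D3(BJ)/def2-SVP in the gas phase.

Exo meta is next. The computed saddle point has 1.97 Å for C6-C8 and 2.03 Å for C9-O5 at the transition state of the exo meta path. Here the two forming bonds have made 46% of their change in bond order on average. We write down a barrier of 17.9 kcal/mol in electronic energy above the separated molecules at ωB97M-V/def2-TZVP//B3LYP-D3(BJ)/def2-SVP in the gas phase on the exo meta path for this path. Beside it goes a reaction energy on the exo meta path of -13.8 kcal/mol in electronic energy between the separate, relaxed molecules of the two sides at ωB97M-V/def2-TZVP//B3LYP-D3(BJ)/def2-SVP in the gas phase.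

Endo ortho remains. Its saddle point has 2.05 Å for C9-C8 and 1.93 Å for C6-O5 at the transition state of the endo ortho path. Here the two forming bonds have made 48% of their change in bond order on average. On the board this path gets a barrier of 17.4 kcal/mol in electronic energy above the separated molecules at ωB97M-V/def2-TZVP//B3LYP-D3(BJ)/def2-SVP in the gas phase on the endo ortho path. Beside it goes a reaction energy on the endo ortho path of -12.4 kcal/mol in electronic energy between the separate, relaxed molecules of the two sides at ωB97M-V/def2-TZVP//B3LYP-D3(BJ)/def2-SVP in the gas phase.

Let us set the two endo paths side by side. The endo meta path is favoured over the endo ortho path, of the paths computed. In numbers, from the endo ortho path to the endo meta path the barrier in electronic energy above the separated molecules at ωB97M-V/def2-TZVP//B3LYP-D3(BJ)/def2-SVP in the gas phase goes down by 1.1 kcal/mol, from 17.4 kcal/mol to 16.3 kcal/mol. Across all four, the lowest barrier in electronic energy above the separated molecules at ωB97M-V/def2-TZVP//B3LYP-D3(BJ)/def2-SVP in the gas phase in the series is 16.3 kcal/mol, on the endo meta path. The series spans a range of 2.2 kcal/mol between the lowest and the highest value of the barrier in electronic energy above the separated molecules at ωB97M-V/def2-TZVP//B3LYP-D3(BJ)/def2-SVP in the gas phase in the series.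

What sets the four transition states apart? We look at their place on the path: the transition state is central in all four paths. Which new bond has come further within each structure? On the ortho side, C9-C8 and C6-O5 are about equally far along at the transition state of the exo ortho path. Likewise, C9-C8 and C6-O5 are about equally far along at the transition state of the endo ortho path. On the meta side, C6-C8 is further along than C9-O5 at the transition state of the exo meta path. And how even is the bond making across the series? We close with the computed values: in rising order of the synchronicity at the transition state: the endo meta path, 0.82, and the exo meta path, 0.83, about the same; the endo ortho path, 0.98, and the exo ortho path, 0.99, about the same.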